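`CC(=O)OC[S@:9](=O)[O:5][CH2:6][C:3](Cl)=[CH2:1]`

We have to make C1-S9 and break C6-O5, and here is the step that does it: `CC(=O)OC[S@:9](=O)[O:5][CH2:6][C:3](Cl)=[CH2:1]>>CC(=O)OC[S:9](=O)([CH2:1][C:3](Cl)=[CH2:6])=[O:5]`

As drawn, from left to right, this step is a [2,3] rearrangement of an allyl sulfinate to an allyl sulfone.

Let us read the left side slowly. S9 carries O5, and O5 is bonded to C6, a methylene carbon attached to C3. C3 bears the chlorine and a drawn double bond to the methylene end, C1. Now the right side. C1 is bonded to S9, and O5 stays on S9 as a second doubly drawn oxygen. So O5-S9 rises to a double bond, C3-C6 rises to a double bond, and C1-C3 drops to a single bond. The chlorine stays on C3 and the ester group stays untouched. At the transition state the reacting atoms form a ring of five atoms: S9, O5, C6, C3 and C1.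

How high is that saddle point? From where do we start counting? And when we hold the geometries and change the level, what becomes of the number?

Let us fix our terms: unless something else is named, an energy here is an electronic energy at ωB97M-V/def2-TZVP on geometries from B3LYP-D3(BJ)/def2-SVP in the gas phase and a barrier is counted from the reactant at its lowest located minimum. For our saddle point, that convention gives a barrier of 36.9 kcal/mol above the reactant at its lowest located minimum, in electronic energy at ωB97M-V/def2-TZVP//B3LYP-D3(BJ)/def2-SVP in the gas phase.

The zero comes next. The path has a minimum at its reactant end, and that minimum is a starting point of its own. The same saddle point then stands at a barrier of 34.2 kcal/mol above the minimum at the reactant end of the path, in electronic energy at ωB97M-V/def2-TZVP//B3LYP-D3(BJ)/def2-SVP in the gas phase.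

Now we hold the geometries where they are and go along the board, one level after another. The barrier in electronic energy above the reactant at its lowest located minimum in the gas phase, always with the saddle point and the minima on both sides as optimised at B3LYP-D3(BJ)/def2-SVP, comes to 38.4 kcal/mol at B3LYP-D3(BJ)/def2-SVP, 28.9 kcal/mol at B3LYP-D3(BJ)/def2-TZVP, 43.7 kcal/mol at M06-2X/6-311+G(d,p), 39.1 kcal/mol at M06-2X/def2-TZVP and 36.9 kcal/mol at ωB97M-V/def2-TZVP.

Each of these can be set against the level that produced the geometries. Taking the comparisons in turn, set against B3LYP-D3(BJ)/def2-SVP, B3LYP-D3(BJ)/def2-TZVP//B3LYP-D3(BJ)/def2-SVP lowers the barrier, counted from the reactant at its lowest located minimum, by 9.5 kcal/mol; both barriers are in electronic energy in the gas phase. Next on the board, set against B3LYP-D3(BJ)/def2-SVP, M06-2X/6-311+G(d,p)//B3LYP-D3(BJ)/def2-SVP raises the barrier, counted from the reactant at its lowest located minimum, by 5.3 kcal/mol; both barriers are in electronic energy in the gas phase. For the third comparison, set against B3LYP-D3(BJ)/def2-SVP, M06-2X/def2-TZVP//B3LYP-D3(BJ)/def2-SVP moves the barrier, counted from the reactant at its lowest located minimum, by 0.7 kcal/mol: the two values count as about the same; both barriers are in electronic energy in the gas phase.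

Where does the step lead? The step has a reaction energy that comes to 1.4 kcal/mol between the minima at the two ends of the path, in electronic energy at B3LYP-D3(BJ)/def2-SVP in the gas phase. It also has a reaction energy that comes to -11.4 kcal/mol between the minima at the two ends of the path, in electronic energy at ωB97M-V/def2-TZVP//B3LYP-D3(BJ)/def2-SVP in the gas phase.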